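A: What stays the same in both reactions is the five-membered ring: a sulfur with its two oxygens, a methyl group on the carbon beside that sulfur, and one carbon-carbon double bond. Here is the trimethylsiloxy reaction as drawn: `C[Si](C)(C)O[C:4]1=[CH:6][C@@H:9](C)[S:8](=O)(=O)[CH2:7]1>>C[Si](C)(C)O[C:4](/[CH:6]=[CH:9]/C)=[CH2:7].O=[S:8]=O`.

B: Which bonds go?

A: C9-S8 breaks and C7-S8 breaks, in the same step, and sulfur dioxide leaves. What remains is a diene: C9-C6 rises to a double bond, C4-C7 rises to a double bond, and C6-C4 drops to a single bond.

B: And the one change?

A: The group on C4. The trimethylsiloxy member has it bound through oxygen; the trimethylsilyl member, `C[C@@H:9]1[CH:6]=[C:4]([Si](C)(C)C)[CH2:7][S:8]1(=O)=O`, has silicon directly on the ring. C4 is bonded to C7, an end of C7-S8, so the group stands next to an atom that loses a bond. C4 is also bonded to C6, and C6 to C9, the carbon end of the other bond to sulfur.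

B: Then two questions. What does the swap do to the barrier? And does it reach C7-S8 alone, or C9-S8 as well?

A: Take the barrier. The setting, unless another is named: electronic energy, ωB97M-V/def2-TZVP//B3LYP-D3(BJ)/def2-SVP, the gas phase, with a barrier measured from the reactant at its lowest located minimum. In the calculation, going from the trimethylsiloxy member to the trimethylsilyl member raises the barrier in electronic energy above the reactant at its lowest located minimum at ωB97M-V/def2-TZVP//B3LYP-D3(BJ)/def2-SVP in the gas phase by 3.8 kcal/mol, from 29.4 kcal/mol to 33.2 kcal/mol.

B: Now the transition states, bond by bond. Begin with C7-S8, the bond beside the group. How long is it in each?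

A: For the distance, C7-S8 at the transition state of the trimethylsilyl member, 2.17 Å, is longer than that bond at the transition state of the trimethylsiloxy member, 2.05 Å. By bond order is meant the Wiberg bond order in the IAO basis, at B3LYP-D3(BJ)/def2-SVP. On that measure, the share of its change in bond order that C7-S8 has made at the transition state of the trimethylsiloxy member, 34%, is smaller than that at the transition state of the trimethylsilyl member, 46%.

B: And C9-S8, the other bond to sulfur?

A: The optimised structures have C9-S8 at 2.43 Å at the transition state of the trimethylsiloxy member and C9-S8 at 2.46 Å at the transition state of the trimethylsilyl member. As for its share of the change, the share of its change in bond order that C9-S8 has made at the transition state of the trimethylsiloxy member, 60%, and that at the transition state of the trimethylsilyl member, 63%, are about the same.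

B: How do the two bonds stand within one molecule, and where on the path is the saddle point?

A: At the transition state of the trimethylsiloxy member, C9-S8 is further along than C7-S8. Along the path, the transition state is central in both members.

B: Where does each step end?

A: At the end of the step, the reaction energy in electronic energy between the separate, relaxed molecules of the two sides at ωB97M-V/def2-TZVP//B3LYP-D3(BJ)/def2-SVP in the gas phase for the trimethylsiloxy member, 16.6 kcal/mol, is lower than that for the trimethylsilyl member, 20.0 kcal/mol.

B: And at the level used for the geometries?

A: In that calculation, the barrier in electronic energy above the reactant at its lowest located minimum at B3LYP-D3(BJ)/def2-SVP in the gas phase for the trimethylsiloxy member, 15.1 kcal/mol, is lower than that for the trimethylsilyl member, 18.8 kcal/mol.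

B: Does the C7-S8 distance at the transition state go along with the barrier in this pair?

A: In this pair the lower barrier in electronic energy above the reactant at its lowest located minimum at ωB97M-V/def2-TZVP//B3LYP-D3(BJ)/def2-SVP in the gas phase goes with the shorter C7-S8 distance at the transition state.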